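The forecaster thought on seeing `COc1cccc([S@+]([O-])c2nc3c(N)ncnc3n2CCC[C:6]#[CH:5])c1.c1cc(ccc1[N:4]=[N+:2]=[N-:8])OC>>COc1ccc(-[n:4]2[c:6](CCCn3c([S@@+]([O-])c4cccc(OC)c4)nc4c(N)ncnc43)[cH:5][n:8][n:2]2)cc1` that the triple bond would be unactivated. Read left to right, the step is a cycloaddition of an azide to a terminal alkyne that gives the 1,5-triazole. The anisyl azide supplies N4, N2 and N8, and the substrate supplies C5 and C6. In the drawn product, C5-N8 and C6-N4 are new bonds. N4 carries the anisyl ring, C6 carries the chain of three methylene groups, and C5 carries a hydrogen. The forecaster saw the structures, the bonds that change, the method and the questions, and no number.

The forecaster reasoned that the sulfoxide would have little electronic influence on the alkyne because three methylene groups would separate them. It expected a barrier like that of a simple alkyl alkyne with an aryl azide. It reasoned that both the azide and the alkyne would have to bend strongly from their linear shapes. The methoxy group should change this only slightly. The forecaster argued that the contact between the partners would be partly given up and would add to the barrier. It expected a further cost where the aryl group and the alkyl chain would meet at the forming C6-N4 bond. The forecaster expected C5-N8 to be the shorter new bond at the saddle point. It reasoned that the terminal nitrogen N8 would approach the unsubstituted C5 readily. The forecaster expected C6-N4 to be the longer one because N4 would be the less reactive end of the azide and C6 would carry the chain.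

Energies and coordinates come from a neural network potential, OrbMol v2. The potential approximates ωB97M-V with def2-TZVPD. Energies and geometries both carry a correction from a small network taught on like steps at the potential's target DFT level. The measure is gas-phase electronic energy, from the partners' complex. For this step the calculation shows an activation barrier of 24.8 kcal/mol. The blind guess of 23.0 kcal/mol for the barrier ended up 1.8 kcal/mol too low. The energy balance of the step is a reaction energy of -68.4 kcal/mol from the first minimum to the last. The barrier is counted from a single conformer and arrangement of the partners, and a lower one may exist.

GFN2-xTB supplied the Wiberg bond orders and the charges. The alkyne unit shows C5-C6 with a bond order of 2.58 at the transition state. The azide unit shows N4-N2 with a bond order of 1.45, beside N2-N8 with a bond order of 2.06. The new bonds show C5-N8 with a bond order of 0.29 and C6-N4 with a bond order of 0.22.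

Now the distances. The product has C5-N8 of length 1.36 Å in the path's last minimum and C6-N4 measuring 1.36 Å at the end of the path. The optimised saddle point has C5-N8 at 2.12 Å. The guess of 2.03 Å for C5-N8 came out 0.09 Å too short. Next comes C6-N4 measuring 2.18 Å at the saddle. The guess of 2.27 Å for C6-N4 proved 0.09 Å too long.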